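Your task is to name the bonds that have to be made and broken, label by label, in this reaction: `O=[CH:3][CH2:8][CH2:5][OH:9]>>O=[C:3]=[CH2:8].[H][H].[O:9]=[CH2:5]`. A class here gathers steps in which the same bonds change; in this step a hydrogen-hydrogen bond forms, a carbon-carbon bond breaks, a carbon-hydrogen bond breaks, a hydrogen-oxygen bond breaks, a carbon-carbon single bond becomes a double bond and a carbon-oxygen single bond becomes a double bond; its fellow members are steps that start from one molecule, from two public data sets, recomputed here. For the class it counts which bonds change and which of them share an atom, nothing else in the molecule; no member has more than 8 non-hydrogen atoms.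

Which bonds are they? H9-H3 is the new bond, and it joins two hydrogens that sit on different atoms in the reactant, H3 on C3 and H9 on O9. C3-H3, O9-H9 and C5-C8 break. What are you looking at on the left? It is one molecule, an aldehyde with a chain of three carbons. C3 is the aldehyde carbon, bearing a doubly bonded oxygen and H3. C8 is the methylene group beside it, and C5 is a second methylene group, which carries the hydroxyl group, O9 with H9. Where does the chain come apart? It parts between the two methylene carbons. On the right you have three molecules. In ketene, C8-C3 rises to a double bond, and C3 now bears two double bonds, one to oxygen and one to C8. In formaldehyde, O9-C5 rises to a double bond. H9 and H3 leave as dihydrogen. At the saddle point the reacting atoms H9, H3, C3, C8, C5 and O9 form a ring of six atoms.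

Electronic energies in the gas phase, barriers from the minimum at the reactant end of the path; both levels on geometries from B3LYP-D3(BJ)/def2-SVP. The barrier of this step: 77.6 kcal/mol at B3LYP/def2-SVP; 76.1 kcal/mol at B3LYP-D3(BJ)/def2-SVP; the move, -1.5 kcal/mol. That move has a median of -1.5 kcal/mol in its class (42 steps computed alike) and runs from -1.9 kcal/mol to -1.1 kcal/mol in eight of ten: this step lies inside that span. For a next step of this class computed alike: add the class's median to the barrier at B3LYP/def2-SVP and allow for 0.4 kcal/mol: in eight of ten or more of these steps the sum lay that near the barrier at B3LYP-D3(BJ)/def2-SVP. This step's own barriers, 77.6 kcal/mol at B3LYP/def2-SVP and 76.1 kcal/mol at B3LYP-D3(BJ)/def2-SVP, differ by 1.5 kcal/mol; the class's median added gives a sum of 76.1 kcal/mol, 0.0 kcal/mol away: within the allowance. This step belongs to the 42 steps counted. This step's barrier is better taken from ωB97M-V/def2-TZVP, which on the same geometries gives 85.2 kcal/mol.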